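`C=C/[CH:7]=[N+:6](/C)[O-:5].FC(F)(F)C[C:8]#[CH:1]>>C=C[C@@H:7]1[N:6](C)[O:5][CH:1]=[C:8]1CC(F)(F)F`

`C/[CH:7]=[N+:6](/C)[O-:5].FC(F)(F)C[C:8]#[CH:1]>>C[C@@H:7]1[N:6](C)[O:5][CH:1]=[C:8]1CC(F)(F)F`

The pair shown is made of two reactions of a single class: each time, from left to right as drawn, a 1,3-dipolar cycloaddition of a nitrone to an alkyne.

Both reactions share one alkyne on the left-hand side: a terminal triple bond between C1 and C8, with C1 bearing hydrogen and C8 bearing a methylene that carries a trifluoromethyl group. The second molecule on that side is in each case a nitrone, in which C7 is double-bonded to N6 and N6 bears a methyl group and O5, with a formal positive charge on N6 and a formal negative charge on O5. The right-hand side of each reaction is a single molecule with a five-membered ring, running C7, N6, O5, C1, C8 and back to C7. Two bonds form, C7-C8 and O5-C1, and they close that ring. C7-N6 drops to a single bond, C8-C1 is a double bond on the right-hand side, and the formal charges on N6 and O5 are gone. The one group that is changed stands on C7: the vinyl member has a vinyl group there, the methyl member a methyl group. On the left-hand side this group sits on the nitrone carbon C7, an atom whose bonds change; on the right-hand side it sits on the same atom, now a ring carbon bonded to C8 and N6.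

The reaction energies compared are electronic ones, from the single level B3LYP-D3(BJ)/def2-SVP; a difference of 1.0 kcal/mol or less is too close to call; above that, the lower reaction energy is the more negative or less positive one; structures are not part of the comparison: reactants and products are the gas-phase ones in both media; one definition serves both members: right-hand side less left-hand side, taken between the separate, relaxed molecules of the two sides. The reaction energies in the gas phase are -45.6 kcal/mol (the vinyl member) and -50.5 kcal/mol (the methyl member): the methyl member is lower in reaction energy by 4.9 kcal/mol. The vinyl member has a reaction energy of -42.5 kcal/mol in a conductor-like polarizable continuum model of toluene, the methyl member one of -47.6 kcal/mol; the two differ by 5.1 kcal/mol, with the methyl member the lower. Subtracting the vinyl member's reaction energy from the methyl member's gives the energy of a formal exchange: the methyl member's reaction forwards, the vinyl member's backwards. Between the gas phase and the conductor-like model of toluene the shifts in reaction energy are +3.1 kcal/mol for the vinyl member, +2.9 kcal/mol for the methyl member; the difference between the two changes by 0.2 kcal/mol, from -4.9 kcal/mol to -5.1 kcal/mol. Within the class (482 counted pairs from 461 reactions), the median sizes are 2.9 kcal/mol for the shift of a reaction energy and 0.2 kcal/mol for the change of a difference; in eight pairs out of ten the change stays at 0.5 kcal/mol or less; for the 315 pairs that can be ranked in the gas phase, the ranking in the conductor-like model of toluene is the same in 299, reversed in none and too close to call in 16; this pair was itself counted for the class. In the case of one more pair from this class, take the difference in the conductor-like model of toluene to be its value in the gas phase: within 0.5 kcal/mol of that value eight times out of ten; the lower member stays the lower in 299 of 315 pairs that can be ranked; one reaction energy alone shifts by 2.9 kcal/mol in the median, at least double the 0.2 kcal/mol of a difference; the 0.5 kcal/mol reflects how the differences scatter, not how accurate the continuum model is. Carried over unchanged, this pair's difference would be off by 0.2 kcal/mol, within the 0.5 kcal/mol allowed; the methyl member stays the lower member, in the gas phase and in the conductor-like model of toluene.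

How often such an estimate holds was counted on some computed cases of the class; for further cases it may hold less often.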